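In `[BH3-:3][NH3+:7].CC(C)(Cl)[CH:8]=[O:1]>>[BH2:3][NH2:7].CC(C)(Cl)[CH2:8][OH:1]`, the carbonyl carbon C8 bears one hydrogen and stands next to a saturated carbon that carries two methyl groups and a chlorine atom. O1 is the carbonyl oxygen of this aldehyde. The other molecule is ammonia borane, in which N7 and B3 are bonded to each other and each carries three hydrogens, with a formal positive charge on N7 and a formal negative charge on B3. Of these hydrogens, H7 sits on N7 and H3 on B3. The bond H7-N7 breaks as H7 moves to the carbonyl oxygen, where H7-O1 forms. The bond B3-H3 breaks as H3 moves to the carbonyl carbon, where H3-C8 forms. C8-O1 drops to a single bond. In the products, B3 and N7 each bear two hydrogens, C8 bears two hydrogens, and O1 is the oxygen of a hydroxyl group.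

For this reaction's class there is a card (a summary in numbers, counted over reactions of one class), made from 41 reactions that we computed ourselves; as drawn, each is a transfer of two hydrogens from an amine borane to a carbonyl group; these reactions all pair ammonia borane with an aldehyde whose formyl group stands on a saturated carbon, or a ketone, or an amine borane with formaldehyde, an aldehyde whose formyl group stands on a saturated carbon, or a ketone; each holds 8 to 11 non-hydrogen atoms in all. Measured from the separated molecules, every barrier here is an electronic energy at ωB97M-V/def2-TZVP//B3LYP-D3(BJ)/def2-SVP in the gas phase. From 1.3 kcal/mol to 7.8 kcal/mol run the middle eight tenths of the card's barriers; the median of all is 3.4 kcal/mol. The card checks itself: one member is left out and estimated by the median of the rest, and so each in turn; the mean miss is 2.3 kcal/mol, and for 46% of the members the estimate comes within two kcal/mol. This reaction's own estimate, made without it, is 3.6 kcal/mol. This reaction's barrier from the calculation itself is 2.0 kcal/mol. Among the card's barriers this one lies inside the span that holds eight of ten. Estimate and calculation lie 1.6 kcal/mol apart, the estimate too high; on the mean the card errs by 2.3 kcal/mol, so this miss is the smaller. At the saddle point, in eight of ten of the card's reactions H7-O1 measures between 1.31 Å and 1.44 Å; the card's estimate is 1.38 Å, the calculated length 1.43 Å; in eight of ten of the card's reactions H3-C8 measures between 1.37 Å and 1.42 Å; the card's estimate is 1.40 Å, the calculated length 1.43 Å; in eight of ten of the card's reactions H7-N7 measures between 1.11 Å and 1.18 Å; the card's estimate is 1.14 Å, the calculated length 1.11 Å; in eight of ten of the card's reactions B3-H3 measures between 1.35 Å and 1.38 Å; the card's estimate is 1.36 Å, the calculated length 1.34 Å.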